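I start with what the forecaster could see. It had the drawn structures, the list of bonds that change, and the questions asked. It had no number from any calculation. I put myself in the same seat and look at the reactant `N[C@@H:1]([CH:5]=O)[C@@H:4](N)[CH:7]=O`.

I read the skeleton. C1 and C4 are joined to each other. Each carries an amino group. C1 also carries the formyl carbon C5, and C4 carries the formyl carbon C7. The products are `N/[CH:1]=[CH:4]/N` and `O=[CH:5][CH:7]=O`. I read off what must happen. C1-C5 breaks. C4-C7 breaks. C7-C5 forms, which joins the two formyl carbons into one fragment. C4-C1 rises to a double bond in the diamine that stays. The four carbons C1, C4, C7 and C5 make up a ring of four atoms at the transition state.

Now the forecast. The forecaster reasoned that an exchange of sigma bonds around four carbon centres would be thermally disfavoured by its electron count. It expected the amino groups to help by feeding their lone pairs toward C1 and C4. It expected the carbonyl groups to take up negative charge at C5 and C7. The forecaster thought that this polarisation would soften the difficulty, but that it could not remove it. That reasoning gave its guess for the barrier.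

On geometry, the forecaster argued that the two breaking bonds are equivalent in the reactant, so the cleavage should run nearly evenly. It expected C4-C7 to be stretched a good way at the saddle point. It expected C7-C5 to be still long there, since it thought a new bond between two carbonyl carbons would close late relative to the cleavage. The forecaster pictured every changing bond around the middle of its change, so it guessed a central transition state.

I commit to that picture and turn to the calculation. Geometry goes before energy. In the reactant I find a C4-C7 distance of 1.52 Å at the reactant end of the path and a C1-C5 distance of 1.52 Å. At the saddle point the calculation gives lengths of 1.81 Å for C7-C5 and 1.59 Å for C4-C7 and 2.26 Å for C1-C5 at the transition state. The two breaking bonds deserve a look side by side: C1-C5 at the transition state, 2.26 Å, is longer than C4-C7, 1.59 Å. The forming bond ends with a C7-C5 distance of 1.50 Å at the product end of the path.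

How far has each bond gone? A convention is needed here: by bond order is meant the Wiberg bond order in the IAO basis, by charge the IAO charge, at B3LYP-D3(BJ)/def2-SVP. The calculation gives C1-C5 with a bond order of 0.20 at the transition state and C4-C7 with a bond order of 0.83. In terms of progress, C1-C5 has made 84% of its change in bond order, and C4-C7 has made 15% of its change in bond order. The cleavage is thus less even than the forecaster expected: C1-C5 is past the midpoint pictured for every changing bond, and C4-C7 is short of it. For the new bond, C7-C5 has made 58% of its change in bond order. As for the sequence, along the path C4-C7 lags behind C1-C5, and along the path C7-C5 changes before C4-C7. Still, along the path the bonds change in one stage. Over the whole set, on average the three forming and breaking bonds stand at 52% of their change in bond order at the transition state.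

What about the charges the forecaster thought of? On a formyl carbon the calculation gives 0.25 e on C5 at the reactant end of the path and 0.15 e on C5 at the transition state. On an amino-bearing carbon it gives -0.04 e on C1 at the reactant end of the path and 0.08 e on C1 at the transition state.

Now I need an energy, and with it a convention: the level is ωB97M-V/def2-TZVP//B3LYP-D3(BJ)/def2-SVP in the gas phase and the energies are given in electronic energy, unless something else is named; a barrier is counted from the minimum at the reactant end of the path. The calculation gives a barrier of 60.5 kcal/mol in electronic energy above the minimum at the reactant end of the path at ωB97M-V/def2-TZVP//B3LYP-D3(BJ)/def2-SVP in the gas phase. For the whole step it gives a reaction energy of 23.3 kcal/mol in electronic energy between the minima at the two ends of the path at ωB97M-V/def2-TZVP//B3LYP-D3(BJ)/def2-SVP in the gas phase.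

I go through the guesses one at a time. On the height of the climb: the blind forecast of 60.0 kcal/mol for the barrier in electronic energy above the minimum at the reactant end of the path at ωB97M-V/def2-TZVP//B3LYP-D3(BJ)/def2-SVP in the gas phase came out 0.5 kcal/mol too low, which counts as a hit. On the look of the saddle point: the blind forecast that the transition state would be central holds: this is a central transition state. On the bond between the formyl carbons: the blind forecast of 2.00 Å for C7-C5 at the transition state came out 0.19 Å too long. On the breaking bond that was asked about: the forecast of 2.10 Å for C4-C7 came out 0.51 Å too long.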